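Question: starting from the drawn structures, follow the boat path of this rearrangement and say how high the barrier is, where the transition state lies and in what order the two main bonds change.

The reactant is `C[C:6](=[CH2:7])[O:8][CH2:2]/[CH:3]=[CH:1]/c1ccncc1`. O8 links two unsaturated fragments. On one side stands C6, which carries a methyl group and is doubly bonded to the methylene carbon C7. On the other side stands the methylene carbon C2, followed by C3 and C1, which share a double bond. C1 carries the pyridyl ring. The product is `C[C:6]([CH2:7][C@@H:1](c1ccncc1)[CH:3]=[CH2:2])=[O:8]`. Comparing the two drawings, C7-C1 forms and O8-C2 breaks. C6-O8 rises to a double bond, and so does C2-C3. C7-C6 drops to a single bond, and so does C3-C1. The product is thus a methyl ketone with a terminal vinyl group, and C1 has become a stereocentre that still bears the pyridyl ring. In the transition state the reacting atoms form a ring of six atoms, in the boat shape.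

What would one expect from the structures alone? The forecaster reasoned that a shift of this kind should pass through a single transition state, so that the path would run in one stage. It reasoned that the boat arrangement should cost extra energy relative to the chair through eclipsing and repulsion between the termini. The pyridyl ring was expected to give up its conjugation with the alkene on the way up, which should add to the barrier. The methyl group on C6 was expected to help, since the forecaster thought it would support the developing carbonyl group. On the sequence, the forecaster argued that the carbon-oxygen bond should be weak and that its cleavage would be helped by the emerging carbonyl group and by the pyridyl ring. It therefore expected O8-C2 to change before C7-C1. The forecaster judged that the gain of a strong carbonyl group and the loss of aryl conjugation would balance, so that the transition state should be central.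

Now the calculation. On conventions, what follows is electronic energy at B3LYP-D3(BJ)/def2-SVP in the gas phase wherever nothing else is named, with each barrier counted from the minimum at the reactant end of the path, and the bond orders are of Wiberg's kind, in the IAO basis. The place to look at the start is the pair of termini C7 and C1 and the link from O8 to C2: 1% into the stretch of the path in which the bonds change, the electronic energy at B3LYP-D3(BJ)/def2-SVP in the gas phase stands at 15.1 kcal/mol above the minimum at the reactant end of the path; C7-C1 is 2.75 Å long (bond order 0.03), O8-C2 is 1.48 Å long (0.87). At the top of the path the calculation finds a barrier of 28.7 kcal/mol in electronic energy above the minimum at the reactant end of the path at B3LYP-D3(BJ)/def2-SVP in the gas phase. On the same geometry, the second method yields a barrier of 35.1 kcal/mol in electronic energy above the minimum at the reactant end of the path at ωB97M-V/def2-TZVP//B3LYP-D3(BJ)/def2-SVP in the gas phase. On the height, the blind forecast of 32.0 kcal/mol for the barrier in electronic energy above the minimum at the reactant end of the path at B3LYP-D3(BJ)/def2-SVP in the gas phase lies 3.3 kcal/mol over the calculated value. As for its place on the path, the transition state lies at 42% of the stretch of the path in which the bonds change. The blind forecast that the transition state would be central holds: judged by how far the bond changes have come, the transition state is central. The sequence of the two bonds can be read from their midpoints: O8-C2 reaches half of its change at 35% of the stretch of the path in which the bonds change, while C7-C1 reaches half of its change at 59% of that stretch. The blind forecast that O8-C2 would change before C7-C1 along the path holds: along the path C7-C1 lags behind O8-C2. Regarding the shape of the path, the forecast that the path would run in one stage holds: along the path the bonds change in one stage. What remains is to look at the same two contacts at the product end: 100% into the stretch of the path in which the bonds change, the electronic energy at B3LYP-D3(BJ)/def2-SVP in the gas phase stands at 2.4 kcal/mol above the minimum at the reactant end of the path; C7-C1 is 1.69 Å long (bond order 0.88), O8-C2 is 2.51 Å long (0.02).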